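A: The forecaster thought the bridge of one carbon and one oxygen would be the part to watch.
B: Which structures did it have in front of it?
A: This step, with labels on the reacting atoms: `CO[C@H]1C[C@@H:1]2[C:9](=O)[O:5][C@H:8]1[CH:4]=[CH:3]2>>O=[C:9]=[O:5].CO[C@H]1C[CH:1]=[CH:3][CH:4]=[CH:8]1`. The step drawn here, read from left to right, is a retro-Diels-Alder loss of carbon dioxide from the bicyclic adduct of a 2-pyrone and an alkene.
B: What can be read off the drawing alone?
A: In the reactant, C9 is bonded to C1 and to O5, and O5 is bonded to C8. C9 also carries a carbonyl oxygen. C1-C9 and C8-O5 break, and that sets free `O=[C:9]=[O:5]` and leaves `CO[C@@H]1[CH:8]=[CH:4][CH:3]=[CH:1]C1`. In that ring, C3-C4 drops to a single bond, C1-C3 rises to a double bond, and C4-C8 rises to a double bond. O5-C9 rises to a double bond as well.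
B: How high did the forecaster expect the climb to be?
A: It reasoned that the gain of conjugation should roughly pay for the two lost sigma bonds. The forecaster argued that carbon dioxide would be a very stable and poorly reactive partner for the diene, and that the return reaction should be hard. It expected the step to need heat, and it expected a barrier to match.
B: And what did it expect of the two bonds?
A: The forecaster judged that they would differ in kind. It reasoned that the carbon-carbon bond should stretch further because allylic stabilization at C1 and rehybridization at C9 would favor its cleavage. It expected the carbon-oxygen bond to trail slightly.
B: What did it expect of the saddle point?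
A: The forecaster concluded that both bonds should be partly broken there, and it expected the transition state to sit central on the path.
B: What does the calculation say of the climb?
A: Unless something else is named, barriers are counted from the minimum at the reactant end of the path and given in electronic energy, in the gas phase, at ωB97X-D/def2-SVP//B3LYP-D3(BJ)/def2-SVP. The optimised saddle point has a single imaginary frequency of 501i cm-1. The climb comes out as a barrier of 39.8 kcal/mol above the minimum at the reactant end of the path, in electronic energy at ωB97X-D/def2-SVP//B3LYP-D3(BJ)/def2-SVP in the gas phase. The blind forecast of 36.0 kcal/mol for the barrier in electronic energy above the minimum at the reactant end of the path at ωB97X-D/def2-SVP//B3LYP-D3(BJ)/def2-SVP in the gas phase turned out 3.8 kcal/mol too low.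
B: And the two ends of the path?
A: The step has a reaction energy that comes to -2.7 kcal/mol between the minima at the two ends of the path, in electronic energy at ωB97X-D/def2-SVP//B3LYP-D3(BJ)/def2-SVP in the gas phase.
B: Now the carbon-carbon bond.
A: The optimised structures have C1-C9 at 1.53 Å at the reactant end of the path, then C1-C9 at 1.78 Å at the transition state. The forecast of 2.25 Å for C1-C9 turned out 0.47 Å too long.
B: The carbon-oxygen bond?
A: There the calculation has C8-O5 at 1.45 Å at the reactant end of the path, then C8-O5 at 2.19 Å at the transition state. The forecast of 2.10 Å for C8-O5 turned out 0.09 Å too short, which counts as a hit.
B: How does the imaginary mode divide between them?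
A: Of the stretching of the two breaking bonds in the imaginary mode, C1-C9 makes up 63%.
B: What is the state of the bonding in the ring and in the leaving unit?
A: Bond orders are Wiberg bond orders in the IAO basis and charges are IAO charges, at B3LYP-D3(BJ)/def2-SVP. In the ring the calculation has C1-C3 with a bond order of 1.27 at the transition state, C4-C8 with a bond order of 1.45 and C3-C4 with a bond order of 1.44. The leaving unit has O5-C9 with a bond order of 1.50.
B: What do the charges on the bridge do?
A: The bridge oxygen has a charge of -0.34 e on O5 at the reactant end of the path and a charge of -0.44 e on O5 at the transition state. The carbonyl carbon of the bridge has a charge of 0.51 e on C9 at the reactant end of the path and a charge of 0.53 e on C9 at the transition state.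
B: How far has each breaking bond come?
A: The two bonds stand as C1-C9 with a bond order of 0.60 and C8-O5 with a bond order of 0.27. C1-C9 has covered 36% of the way to its product bond order. C8-O5 has covered 71% of the way to its product bond order. At the transition state, C8-O5 is further along than C1-C9, and along the path C8-O5 changes before C1-C9. The blind forecast that the carbon-oxygen bond would trail the carbon-carbon bond does not hold. The path runs in one stage.
B: Where does that put the saddle point on the path?
A: The same geometry has a synchronicity of 0.68 at the transition state. On average the two breaking bonds stand at 54% of their change in bond order at the transition state. The blind forecast that the transition state would be central holds: the saddle point is central.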